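A: In `CC(C)[C:4](C(=[OH+])[C:2]1=[CH:5]CCC1)=[CH2:7]>>CC(C)[C+:4]1C(O)=[C:2]2CCC[C@@H:5]2[CH2:7]1`, the one bond to make is C7-C5, and no bond breaks outright. C7-C4 drops to a single bond. C2-C5 drops to a single bond, as does the carbon-oxygen bond, and the bond from C2 to the oxygen-bearing carbon rises to a double bond.

B: How are those atoms joined in the reactant?

A: C2 and C5 belong to its five-membered ring, and C2 is joined to the carbon that carries the oxygen. That carbon is joined to C4, which bears the isopropyl group and the methylene end, C7. Closing C7-C5 builds a second five-membered ring from C7, C4, the oxygen-bearing carbon, C2 and C5. The formal positive charge stands on oxygen in the reactant and on C4 in the product.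

A: As drawn, from left to right, this step is a Nazarov cyclisation.

B: At which level were the geometries found?

A: The saddle point and the minima on both sides were optimised at B3LYP-D3(BJ)/def2-SVP, in the gas phase. Every other level here is a single point on those geometries.

B: Two things stay open, then. What does each change of level do to the barrier, and how high is the barrier at each level?

A: For all that comes, energies are given in electronic energy at B3LYP-D3(BJ)/def2-SVP in the gas phase and a barrier is counted from the reactant at its lowest located minimum, unless something else is named.

B: Shifts before barriers. What does going to B3LYP/6-31G(d) do?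

A: In electronic energy in the gas phase, the change from B3LYP-D3(BJ)/def2-SVP to B3LYP/6-31G(d)//B3LYP-D3(BJ)/def2-SVP moves the barrier, counted from the reactant at its lowest located minimum, by 0.3 kcal/mol: the two values count as about the same.

B: And going to M06-2X/6-31G(d)?

A: In electronic energy in the gas phase, the change from B3LYP-D3(BJ)/def2-SVP to M06-2X/6-31G(d)//B3LYP-D3(BJ)/def2-SVP moves the barrier, counted from the reactant at its lowest located minimum, by 0.2 kcal/mol: the two values count as about the same.

B: Then M06-2X/6-311+G(d,p)?

A: In electronic energy in the gas phase, the change from B3LYP-D3(BJ)/def2-SVP to M06-2X/6-311+G(d,p)//B3LYP-D3(BJ)/def2-SVP moves the barrier, counted from the reactant at its lowest located minimum, by 0.2 kcal/mol: the two values count as about the same.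

B: Now the barriers, in that order, beginning with the level of the geometries.

A: The closure of C7-C5 has a barrier of 15.6 kcal/mol at B3LYP-D3(BJ)/def2-SVP in the gas phase, in electronic energy, above the reactant at its lowest located minimum. Next comes a barrier of 15.9 kcal/mol at B3LYP/6-31G(d)//B3LYP-D3(BJ)/def2-SVP in the gas phase, in electronic energy, above the reactant at its lowest located minimum. The calculation then gives a barrier of 15.8 kcal/mol at M06-2X/6-31G(d)//B3LYP-D3(BJ)/def2-SVP in the gas phase, in electronic energy, above the reactant at its lowest located minimum. The list ends with a barrier of 15.8 kcal/mol at M06-2X/6-311+G(d,p)//B3LYP-D3(BJ)/def2-SVP in the gas phase, in electronic energy, above the reactant at its lowest located minimum.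

B: And the product, with its new ring and its charge on C4, against the reactant? Take the levels in the same order.

A: The step has a reaction energy of -8.5 kcal/mol at B3LYP-D3(BJ)/def2-SVP in the gas phase, in electronic energy, between the reactant and the product, each at its lowest located minimum. Next comes a reaction energy of -7.6 kcal/mol at B3LYP/6-31G(d)//B3LYP-D3(BJ)/def2-SVP in the gas phase, in electronic energy, between the reactant and the product, each at its lowest located minimum. The third value is a reaction energy of -9.4 kcal/mol at M06-2X/6-31G(d)//B3LYP-D3(BJ)/def2-SVP in the gas phase, in electronic energy, between the reactant and the product, each at its lowest located minimum. The list ends with a reaction energy of -9.6 kcal/mol at M06-2X/6-311+G(d,p)//B3LYP-D3(BJ)/def2-SVP in the gas phase, in electronic energy, between the reactant and the product, each at its lowest located minimum.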